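`O=C(c1cc[c:1](-[c:6]2[n:4][o:2][c:7](=O)[o:9]2)o1)C(F)(F)F`

A: Start at C1. It is a furan carbon next to the ring oxygen, and it carries C6 of a five-membered ring. The other carbon next to that oxygen bears a ketone carbonyl with a trifluoromethyl group on it.

B: And the five-membered ring?

A: Going round it, the atoms are C6, N4, O2, C7 and O9, and O9 closes back onto C6. C7 also carries a carbonyl oxygen. N4 has C6 and O2 as its two ring neighbours, and it is one atom away from C1.

B: Write out the step as drawn.

A: `O=C(c1cc[c:1](-[c:6]2[n:4][o:2][c:7](=O)[o:9]2)o1)C(F)(F)F>>O=C(c1cc[c:1]([N:4]=[C:6]=[O:9])o1)C(F)(F)F.O=[C:7]=[O:2]`

B: What kind of step is that?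

A: As drawn, from left to right, this step is a loss of carbon dioxide from a dioxazolone to an isocyanate (the Lossen type).

B: Go through it bond by bond.

A: C1-N4 forms. C1-C6, N4-O2 and C7-O9 break. So the furan carbon trades its carbon neighbour for the nitrogen, and the ring falls into two molecules. In the isocyanate, C6-O9 rises to a double bond. In the small fragment, O2-C7 rises to a double bond.

B: Two questions remain open. How high is the saddle point for all that reorganisation, and how far does the number differ from level to level?

A: The saddle point and the minima on both sides were optimised at B3LYP-D3(BJ)/def2-SVP, and every other level is a single point on those structures. The level is B3LYP-D3(BJ)/def2-SVP in the gas phase, the energies are given in electronic energy and a barrier is counted from the reactant at its lowest located minimum, unless something else is named. The step faces a 41.1 kcal/mol barrier above the reactant at its lowest located minimum, in electronic energy at B3LYP-D3(BJ)/def2-SVP in the gas phase.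

B: And a single point at B3LYP/def2-SVP?

A: There the step faces a 41.3 kcal/mol barrier above the reactant at its lowest located minimum, in electronic energy at B3LYP/def2-SVP//B3LYP-D3(BJ)/def2-SVP in the gas phase.

B: Now change the basis set. Take B3LYP-D3(BJ)/6-31G(d).

A: That single point yields a 40.2 kcal/mol barrier above the reactant at its lowest located minimum, in electronic energy at B3LYP-D3(BJ)/6-31G(d)//B3LYP-D3(BJ)/def2-SVP in the gas phase.

B: One level remains, B3LYP/6-31G(d).

A: The calculation arrives at a 40.4 kcal/mol barrier above the reactant at its lowest located minimum, in electronic energy at B3LYP/6-31G(d)//B3LYP-D3(BJ)/def2-SVP in the gas phase.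

B: What about the two ends of the step, in the same order of levels?

A: The geometry's own level comes out with a reaction energy of -47.1 kcal/mol between the separate, relaxed molecules of the two sides, in electronic energy at B3LYP-D3(BJ)/def2-SVP in the gas phase. Next stands a reaction energy of -50.4 kcal/mol between the separate, relaxed molecules of the two sides, in electronic energy at B3LYP/def2-SVP//B3LYP-D3(BJ)/def2-SVP in the gas phase. The third entry is a reaction energy of -41.8 kcal/mol between the separate, relaxed molecules of the two sides, in electronic energy at B3LYP-D3(BJ)/6-31G(d)//B3LYP-D3(BJ)/def2-SVP in the gas phase. The series closes with a reaction energy of -45.0 kcal/mol between the separate, relaxed molecules of the two sides, in electronic energy at B3LYP/6-31G(d)//B3LYP-D3(BJ)/def2-SVP in the gas phase.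

B: Back to the barrier. Set each single point against the geometry's own level, keeping that order.

A: From B3LYP-D3(BJ)/def2-SVP to B3LYP/def2-SVP//B3LYP-D3(BJ)/def2-SVP the barrier, counted from the reactant at its lowest located minimum, moves by 0.2 kcal/mol: the two values count as about the same; both barriers are in electronic energy in the gas phase.

B: And with the basis set changed?

A: From B3LYP-D3(BJ)/def2-SVP to B3LYP-D3(BJ)/6-31G(d)//B3LYP-D3(BJ)/def2-SVP the barrier, counted from the reactant at its lowest located minimum, moves by 0.9 kcal/mol: the two values count as about the same; both barriers are in electronic energy in the gas phase.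

B: And the remaining level?

A: From B3LYP-D3(BJ)/def2-SVP to B3LYP/6-31G(d)//B3LYP-D3(BJ)/def2-SVP the barrier, counted from the reactant at its lowest located minimum, moves by 0.7 kcal/mol: the two values count as about the same; both barriers are in electronic energy in the gas phase.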